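The forecaster could see no energy and no distance from the calculation. It could see the drawing, the list of bonds that change, the level and the medium.

The drawing shows `[CH2:8]=[CH:3]/[C:9](C)=[CH:2]\[CH:11]=[CH:7]/[CH3:4]` turning into `[CH2:4]=[CH:7]/[CH:11]=[CH:2]\[C:9](C)=[CH:3]/[CH3:8]`. Read along the chain, the carbons run C4, C7, C11, C2, C9, C3, C8, and a methyl group hangs on C9. In the reactant C4 is a methyl carbon that carries H4, and the double bonds are C7-C11, C2-C9 and C3-C8. H4 leaves C4 and a new H4-C8 bond forms, which makes C8 the methyl carbon of the product. C7-C11, C2-C9 and C3-C8 each drop to a single bond. C4-C7, C11-C2 and C9-C3 each rise to a double bond.

The forecaster reasoned that this was a hydrogen shift from one end of a seven-atom chain to the other. It pictured the chain coiling into a helix that brings the two ends over one another. The forecaster argued that the substitution on the double bonds would stay nearly the same, so that the step should be close to thermoneutral. From that it expected a symmetric, central transition state. Both carbon-hydrogen bonds should be stretched to roughly the same length, with the breaking H4-C4 a shade longer than the forming H4-C8. As for the barrier, the forecaster reasoned that a concerted shift would stay well below a homolytic process. It expected the coiled helix and the loss of entropy to push the free energy back up.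

On the breaking side, the calculation has H4-C4 measuring 1.11 Å at the reactant end of the path and H4-C4 measuring 1.36 Å at the transition state. The forecast of 1.42 Å for H4-C4 was 0.06 Å too long, which counts as a hit. The receiving side ends the path with H4-C8 measuring 1.11 Å at the product end of the path. The same saddle point has H4-C8 measuring 1.38 Å at the transition state. The forecast of 1.40 Å for H4-C8 was 0.02 Å too long, which counts as a hit.

Lengths are one way of following the hydrogen, and bond orders are another. The charges are IAO charges and the bond orders are of Wiberg's kind, in the IAO basis, at B3LYP-D3(BJ)/def2-SVP. The two bonds to the moving hydrogen come out with H4-C4 with a bond order of 0.46 at the transition state and H4-C8 with a bond order of 0.45. In terms of progress, H4-C4 stands at 51% of its change in bond order, and H4-C8 stands at 48% of its change in bond order. The two forming and breaking bonds have made 49% of their change in bond order on average. As to the look of the saddle point, the blind forecast that the transition state would be central holds: this is a central transition state. H4-C4 and H4-C8 are about equally far along at the transition state.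

The carbon chain can be followed the same way. The bonds becoming double show C4-C7 with a bond order of 1.36 at the transition state, C11-C2 with a bond order of 1.43 and C9-C3 with a bond order of 1.42. The bonds on their way to single show C7-C11 with a bond order of 1.45, C2-C9 with a bond order of 1.38 and C3-C8 with a bond order of 1.37.

The moving hydrogen itself has 0.14 e on H4 at the reactant end of the path and 0.15 e on H4 at the transition state. The carbon giving it up has -0.39 e on C4 at the reactant end of the path and -0.33 e on C4 at the transition state. The carbon taking it has -0.28 e on C8 at the reactant end of the path and -0.33 e on C8 at the transition state. Along the reaction coordinate, the path has a single stage.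

That leaves the energy. The level is ωB97M-V/def2-TZVP//B3LYP-D3(BJ)/def2-SVP in the gas phase and the energies are given in free energy (harmonic, 1 M), unless something else is named; a barrier is counted from the reactant at its lowest located minimum. Between the two sides stands a 3.6 kcal/mol reaction energy in free energy (harmonic, 1 M) between the separate, relaxed molecules of the two sides at ωB97M-V/def2-TZVP//B3LYP-D3(BJ)/def2-SVP in the gas phase. For the climb to the saddle point, the calculation gives a barrier in free energy (harmonic, 1 M) above the reactant at its lowest located minimum at ωB97M-V/def2-TZVP//B3LYP-D3(BJ)/def2-SVP in the gas phase that comes to 28.9 kcal/mol. The blind forecast of 25.0 kcal/mol for the barrier in free energy (harmonic, 1 M) above the reactant at its lowest located minimum at ωB97M-V/def2-TZVP//B3LYP-D3(BJ)/def2-SVP in the gas phase was 3.9 kcal/mol too low.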